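Let us put the step on the board: `[C:6](CSc1c(n(C(=O)N(C(C)C)c2ccc(Cl)cc2)oc1C)=O)#[CH:9].[N:4](Cc1ccc(cc1)F)=[N+:8]=[N-:3]>>[n:4]1(Cc2ccc(cc2)F)[n:8][n:3][c:6]([cH:9]1)CSc1c(=O)n(oc1C)C(N(c1ccc(cc1)Cl)C(C)C)=O`. We read the left side atom by atom. C9 is the terminal alkyne carbon and carries its hydrogen. Its neighbour C6 carries a methylene group, and that methylene is bonded to a sulfur. The sulfur stands on a five-membered ring that contains an oxygen and a nitrogen and also carries a methyl group and a ring carbonyl. The ring nitrogen bears a further carbonyl group, whose nitrogen has a chlorophenyl group and an isopropyl group on it. Now the azide. N4 bears the methylene of the fluorobenzyl group, N8 is the central nitrogen with a formal plus charge, and N3 is the terminal nitrogen with a formal minus charge.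

The reaction is a cycloaddition of an azide to a terminal alkyne that gives the 1,4-triazole. On the right, C9 is bonded to N4 and C6 to N3, and these are the new bonds. In the product, C9 keeps its hydrogen, C6 keeps its methylene group, and the fluorobenzyl group stays on N4. The energies and structures are those of OrbMol v2, which is a neural network potential. The potential stands in for ωB97M-V/def2-TZVPD. Geometries and energies both include a correction from a small network taught on similar steps at the potential's target DFT level.

How long are C9-N4 and C6-N3 at the saddle, and is one of them shorter? C9-N4 at the saddle, 2.10 Å, is shorter than C6-N3, 2.17 Å. Let us set beside that picture C9-N4 measuring 1.35 Å in the path's last minimum, with a C6-N3 separation of 1.36 Å at the path's product end.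

For the bonds themselves we use one measure: GFN2-xTB supplied both the charges and the Wiberg bond orders. The computation finds a C9-N4 bond order of 0.27 at the saddle, with a C6-N3 bond order of 0.27. In the reactants, C9-C6 is drawn as a triple bond, and N4-N8 and N8-N3 as double bonds. What do these bonds look like at the transition state? We find a C9-C6 bond order of 2.56 at the transition state, with an N4-N8 bond order of 1.46 and an N8-N3 bond order of 2.08.

Which partner gives up charge, and which takes it up? The substrate has given up electron density at the transition state, and the fluorobenzyl azide has taken up electron density at the saddle point.

Now we ask how high the step is. In what comes now, the scale is gas-phase electronic energy, from the separate molecules. The climb comes out as a barrier of 18.1 kcal/mol. And what lies on the far side of it? The step as drawn comes with an energy of reaction of -77.5 kcal/mol between the isolated, relaxed molecules of the two sides. A single starting conformer underlies the barrier.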